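The forecaster thought at once of the stability of dinitrogen. The reaction as drawn runs `COC[C:5]1=[CH:4][CH2:6][N:8]=[N:3][C@@H:7]1c1ccccc1>>COC/[C:5]([CH:4]=[CH2:6])=[CH:7]/c1ccccc1.[N:8]#[N:3]`. As drawn, from left to right, this step is a retro-Diels-Alder loss of dinitrogen from a 3,6-dihydropyridazine to a diene.

What does the reactant hold? Going round its six-membered ring one meets C5, C4, C6, N8, N3 and C7. The ring carries a carbon-carbon double bond, C4-C5, and a nitrogen-nitrogen double bond, N3-N8. C5 bears the methoxymethyl group, C7 bears the phenyl ring, and C6 is a plain methylene next to the alkene.

What must change to reach the products? Two bonds break, C6-N8 and C7-N3, and the two nitrogens leave as `N#N`. C6-C4 rises to a double bond, C5-C7 rises to a double bond, and C4-C5 drops to a single bond. What stays behind is the diene `[CH2:6]=[CH:4]/[C:5](=[CH:7]\c1ccccc1)COC`, with the phenyl ring still on C7 and the methoxymethyl group still on C5.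

Where on the path should the transition state lie? The forecaster reasoned that dinitrogen and a conjugated diene would put the product side far below the reactant. An early transition state should come from that, with both breaking bonds stretched and still short of severed.

Which of the two bonds should be the longer one there? The forecaster reasoned that any radical or cationic character at the benzylic C7 would be stabilized by the phenyl ring. C7-N3 should therefore be the longer of the two at the transition state. The forecaster expected C6-N8, at the plain methylene, to be the shorter one.

How high should the barrier be? The forecaster expected a height that mild warming could pass. Benzylic assistance at C7 should trim that height somewhat.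

Now the energies of the calculation: what follows is electronic energy with zero-point energy at M06-2X/def2-TZVP on geometries from B3LYP-D3(BJ)/def2-SVP in the gas phase wherever nothing else is named, with each barrier counted from the reactant at its lowest located minimum. For the step as a whole the calculation has a reaction energy of -42.8 kcal/mol in electronic energy with zero-point energy between the separate, relaxed molecules of the two sides at M06-2X/def2-TZVP//B3LYP-D3(BJ)/def2-SVP in the gas phase. Along the path the bonds change in one stage.

How high is the one saddle point on that path? With the saddle point and the minima on both sides kept as optimised at B3LYP-D3(BJ)/def2-SVP, the barrier in electronic energy with zero-point energy above the reactant at its lowest located minimum in the gas phase comes to 7.2 kcal/mol at B3LYP-D3(BJ)/def2-SVP, 10.2 kcal/mol at M06-2X/6-31G(d), 9.8 kcal/mol at PBE0-D3(BJ)/def2-TZVP, 11.2 kcal/mol at ωB97M-V/def2-TZVP and 9.7 kcal/mol at M06-2X/def2-TZVP. The blind forecast of 24.0 kcal/mol for the barrier in electronic energy with zero-point energy above the reactant at its lowest located minimum at M06-2X/def2-TZVP//B3LYP-D3(BJ)/def2-SVP in the gas phase lies 14.3 kcal/mol over the calculated value.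

What does a continuum medium do to this barrier? Going from the gas phase to the SMD (solvation model based on density) continuum model of toluene at B3LYP-D3(BJ)/def2-SVP, in electronic energy, raises the barrier, counted from the reactant at its lowest located minimum, by 1.4 kcal/mol. Going from the gas phase to the SMD (solvation model based on density) continuum model of acetonitrile at B3LYP-D3(BJ)/def2-SVP, in electronic energy, raises the barrier, counted from the reactant at its lowest located minimum, by 3.0 kcal/mol.

What motion carries the molecule across the saddle point? The computed structure there has a single imaginary frequency of 476i cm-1. Of the stretching of the two breaking bonds in the imaginary mode, C6-N8 makes up 54%.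

How long are the breaking bonds? The optimised reactant has C6-N8 measuring 1.50 Å at the reactant end of the path, and the saddle point has C6-N8 measuring 1.74 Å at the transition state. The forecast of 2.02 Å for C6-N8 is 0.28 Å longer than the calculated value.

The other breaking bond comes next. The reactant has C7-N3 measuring 1.53 Å at the reactant end of the path, and the saddle point has C7-N3 measuring 1.96 Å at the transition state. The forecast of 2.22 Å for C7-N3 is 0.26 Å longer than the calculated value.

One question remains, and it needs a measure of bonding: by bond order is meant the Wiberg bond order in the IAO basis, by charge the IAO charge, at B3LYP-D3(BJ)/def2-SVP. How far has the whole ring come at the saddle point? The two breaking bonds stand at a bond order of 0.65 for C6-N8 at the transition state and a bond order of 0.50 for C7-N3. In the carbon frame the calculation has a bond order of 1.23 for C6-C4, a bond order of 1.24 for C5-C7 and a bond order of 1.57 for C4-C5. Between the two nitrogens stands a bond order of 2.36 for N3-N8. C6-N8 has made 33% of its change in bond order, and C7-N3 has made 46% of its change in bond order. On average the two breaking bonds stand at 39% of their change in bond order. The blind forecast that the transition state would be early holds: the saddle point is early.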